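`CC(=O)O[C@H:8]1[S:1][CH:5]=[C:4]1C>>CC(=O)O/[CH:8]=[C:4](\C)[CH:5]=[S:1]`

`CC(C)O[C@@H:8]1[C:4](C)=[CH:5][S:1]1>>CC(C)O/[CH:8]=[C:4](\C)[CH:5]=[S:1]`

Each of the two reactions drawn here, read from left to right, is a four-electron ring opening of a 2H-thiete.

Both start from the same four-membered ring of S1, C5, C4 and C8, with a double bond between C4 and C5, a methyl group on C4 and one hydrogen on C5. C8 is the saturated ring carbon, bonded to S1, C4, one hydrogen and an oxygen. In both reactions S1-C8 breaks and the ring opens; no new bond forms. In the same step, C4-C8 rises to a double bond, C5-C4 drops to a single bond and S1-C5 rises to a double bond. The one group that changes sits directly on C8, an atom of the breaking bond: the acetoxy member has an acetoxy group there, the isopropoxy member an isopropoxy group, each attached through oxygen. Each product is an open-chain thioaldehyde: an enol acetate in the acetoxy member, an enol ether in the isopropoxy member.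

One set of geometries, from B3LYP-D3(BJ)/def2-SVP, serves both levels; which barrier is the lower is said only for gaps over 1.0 kcal/mol; the kind of energy and the medium stay the same throughout: electronic energy, in the gas phase; either member's barrier starts from the reactant at its lowest located minimum. At B3LYP/def2-SVP the barrier is 15.0 kcal/mol for the acetoxy member and 8.3 kcal/mol for the isopropoxy member: the isopropoxy member has the lower barrier, by 6.7 kcal/mol. The acetoxy member comes to a barrier of 15.5 kcal/mol at B3LYP-D3(BJ)/def2-SVP, the isopropoxy member to one of 8.8 kcal/mol; between the two lies a gap of 6.7 kcal/mol, the isopropoxy member being the lower. The barriers move by +0.5 kcal/mol for the acetoxy member and by +0.5 kcal/mol for the isopropoxy member between B3LYP/def2-SVP and B3LYP-D3(BJ)/def2-SVP: taken as the isopropoxy member's barrier less the acetoxy member's, the gap is -6.7 kcal/mol before the change and after, the same to the tenth. For the 54 pairs counted in this class, which 45 reactions make up, a gap moves by 0.2 kcal/mol in the median where a barrier moves by 0.5 kcal/mol (sizes alone), and by 0.6 kcal/mol or less in eight pairs of ten; among the 38 pairs with a called gap at B3LYP/def2-SVP the order is the same at B3LYP-D3(BJ)/def2-SVP for 37, the other way round for none and too close to call for 1; this pair is one of those counted. Where a further pair of the class comes in, the gap at B3LYP-D3(BJ)/def2-SVP is estimated as the gap at B3LYP/def2-SVP, plus or minus 0.6 kcal/mol in eight cases of ten; against a gap's 0.2 kcal/mol, a barrier's own median move is 0.5 kcal/mol: twice as much or more; what is counted is what the change of level does to a pair's gap, not the error of either level. With 0.0 kcal/mol, the move of this pair's gap lies within the allowance of 0.6 kcal/mol; the order of the two holds, with the isopropoxy member the lower at B3LYP/def2-SVP as at B3LYP-D3(BJ)/def2-SVP.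

How often such an estimate holds was counted on some computed cases of the class; for further cases it may hold less often.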